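`O[CH-:7][NH+:2]=[CH2:6].C[CH2:8]C`

Two bonds have to be made, C7-C8 and C6-H8, and one has to be broken, C8-H8. Look at the two partners as drawn. In `O[CH-:7][NH+:2]=[CH2:6]`, N2 carries a plus charge and C7 a minus charge. C7 also bears the hydroxyl group, and C6 is a methylene end, double-bonded to N2. The other partner, `C[CH2:8]C`, is a plain three-carbon chain, with C8 as its middle carbon and H8 as the hydrogen it gives up.

In the product, `[CH3:6][NH:2][CH:7](O)[CH:8](C)C`, C7 carries an isopropyl group, joined through C8, and the former H8 is bonded to C6, now a methyl group on nitrogen. C6-N2 drops to a single bond, and neither N2 nor C7 has a formal charge any more. All of this is one reaction step, and at its saddle point the reacting atoms C7, C8, H8, C6 and N2 form a ring of five atoms.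

That saddle point and the minima on both sides were optimised at B3LYP-D3(BJ)/def2-SVP. For each remaining level, the calculation keeps those structures and works out a new single-point energy on them. A barrier quoted in a paper is always a barrier at some level, and as someone planning a reaction I want to see what that means for this one step. How high is the climb over this saddle point? How far does the number differ from level to level?

To start with, energies are given in electronic energy at B3LYP-D3(BJ)/def2-SVP in the gas phase, unless something else is named, and a barrier is counted from the separated molecules. The calculation for this step arrives at a barrier in electronic energy above the separated molecules at B3LYP-D3(BJ)/def2-SVP in the gas phase that comes to 26.7 kcal/mol. Next in line stands a barrier in electronic energy above the separated molecules at B3LYP/def2-SVP//B3LYP-D3(BJ)/def2-SVP in the gas phase that comes to 32.2 kcal/mol.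

Two levels with a new functional and a new basis set come after these. One of them yields a barrier in electronic energy above the separated molecules at M06-2X/def2-TZVP//B3LYP-D3(BJ)/def2-SVP in the gas phase that comes to 31.4 kcal/mol. The other yields a barrier in electronic energy above the separated molecules at ωB97M-V/def2-TZVP//B3LYP-D3(BJ)/def2-SVP in the gas phase that comes to 30.5 kcal/mol.

Now the same figures, taken as steps away from the level of the geometry, in the same order. At B3LYP-D3(BJ)/def2-SVP, in electronic energy, the D3(BJ) dispersion term lowers the barrier, counted from the separated molecules, by 5.5 kcal/mol. Then, for the pair with the new basis set, set against B3LYP-D3(BJ)/def2-SVP, M06-2X/def2-TZVP//B3LYP-D3(BJ)/def2-SVP raises the barrier, counted from the separated molecules, by 4.7 kcal/mol, both in electronic energy in the gas phase. For the remaining one, set against B3LYP-D3(BJ)/def2-SVP, ωB97M-V/def2-TZVP//B3LYP-D3(BJ)/def2-SVP raises the barrier, counted from the separated molecules, by 3.8 kcal/mol, both in electronic energy in the gas phase.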